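`C[N+:5](=[CH2:8])[CH-:3]/[CH:2]=[C:10](/C1OCCO1)[CH3:7]`

One bond has to form, H7-C8, and one has to break, H7-C7. The hydrogen H7 sits on C7, the methyl carbon attached to C10, and it has to reach C8, the methylene carbon attached to N5. Written out with its labels, the step is `C[N+:5](=[CH2:8])[CH-:3]/[CH:2]=[C:10](/C1OCCO1)[CH3:7]>>C[N:5]([CH3:8])/[CH:3]=[CH:2]\[C:10](C1OCCO1)=[CH2:7]`.

As drawn, from left to right, this step is a [1,6] shift of hydrogen from a methyl group, cis to the dipole on the far carbon of the vinyl group, to the methylene end of a vinyl azomethine ylide, giving an N-methyl-1-aminodiene.

What else has to happen, judging by the drawing alone? N5-C8 drops to a single bond, C2-C3 rises to a double bond, C10-C2 drops to a single bond and C7-C10 rises to a double bond. The formal charges on N5 and C3 are gone in the product. All of this can be read off the two structures. An energy cannot, so it has to come from the calculation.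

Here a sceptic needs to know what any such energy rests on. The saddle point and the minima on both sides were optimised at B3LYP-D3(BJ)/def2-SVP, and every other level named below is a single point on those geometries. So the questions are plain. How high is the barrier at the level of the geometries? What do the other levels give on the same structures? Where does the product lie at each of them? And how large is each departure from the level of the geometries?

Here the level is B3LYP-D3(BJ)/def2-SVP in the gas phase, energies are told in electronic energy and a barrier is measured from the reactant at its lowest located minimum, save where something else is named. The hydrogen transfer has to pass a barrier that comes to 7.1 kcal/mol in electronic energy above the reactant at its lowest located minimum at B3LYP-D3(BJ)/def2-SVP in the gas phase.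

Now the single points, one functional after another. The first of them yields a barrier that comes to 8.5 kcal/mol in electronic energy above the reactant at its lowest located minimum at B3LYP/6-31G(d)//B3LYP-D3(BJ)/def2-SVP in the gas phase. With the dispersion term back in, the same basis set yields a barrier that comes to 7.3 kcal/mol in electronic energy above the reactant at its lowest located minimum at B3LYP-D3(BJ)/6-31G(d)//B3LYP-D3(BJ)/def2-SVP in the gas phase. Another basis set under that functional yields a barrier that comes to 9.4 kcal/mol in electronic energy above the reactant at its lowest located minimum at B3LYP-D3(BJ)/def2-TZVP//B3LYP-D3(BJ)/def2-SVP in the gas phase. A second functional enters next, with a barrier that comes to 7.7 kcal/mol in electronic energy above the reactant at its lowest located minimum at M06-2X/6-31G(d)//B3LYP-D3(BJ)/def2-SVP in the gas phase. Its other basis set yields a barrier that comes to 9.2 kcal/mol in electronic energy above the reactant at its lowest located minimum at M06-2X/6-311+G(d,p)//B3LYP-D3(BJ)/def2-SVP in the gas phase.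

What about the product side of the step? The level of the geometries has a -18.7 kcal/mol reaction energy in electronic energy between the reactant and the product, each at its lowest located minimum at B3LYP-D3(BJ)/def2-SVP in the gas phase. The first single point has a -18.5 kcal/mol reaction energy in electronic energy between the reactant and the product, each at its lowest located minimum at B3LYP/6-31G(d)//B3LYP-D3(BJ)/def2-SVP in the gas phase. Next in the same sequence comes a -19.9 kcal/mol reaction energy in electronic energy between the reactant and the product, each at its lowest located minimum at B3LYP-D3(BJ)/6-31G(d)//B3LYP-D3(BJ)/def2-SVP in the gas phase. Then comes a -17.4 kcal/mol reaction energy in electronic energy between the reactant and the product, each at its lowest located minimum at B3LYP-D3(BJ)/def2-TZVP//B3LYP-D3(BJ)/def2-SVP in the gas phase. The second functional brings a -22.9 kcal/mol reaction energy in electronic energy between the reactant and the product, each at its lowest located minimum at M06-2X/6-31G(d)//B3LYP-D3(BJ)/def2-SVP in the gas phase. Its other basis set brings a -21.5 kcal/mol reaction energy in electronic energy between the reactant and the product, each at its lowest located minimum at M06-2X/6-311+G(d,p)//B3LYP-D3(BJ)/def2-SVP in the gas phase.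

That leaves the last question, how large each departure in the barrier is, taken in the same sequence. For the first single point, set against B3LYP-D3(BJ)/def2-SVP, B3LYP/6-31G(d)//B3LYP-D3(BJ)/def2-SVP raises the barrier, counted from the reactant at its lowest located minimum, by 1.4 kcal/mol; both barriers are in electronic energy in the gas phase. With the dispersion term back in, set against B3LYP-D3(BJ)/def2-SVP, B3LYP-D3(BJ)/6-31G(d)//B3LYP-D3(BJ)/def2-SVP moves the barrier, counted from the reactant at its lowest located minimum, by 0.2 kcal/mol: the two values count as about the same; both barriers are in electronic energy in the gas phase. For the next basis set, set against B3LYP-D3(BJ)/def2-SVP, B3LYP-D3(BJ)/def2-TZVP//B3LYP-D3(BJ)/def2-SVP raises the barrier, counted from the reactant at its lowest located minimum, by 2.3 kcal/mol; both barriers are in electronic energy in the gas phase. Under the second functional, set against B3LYP-D3(BJ)/def2-SVP, M06-2X/6-31G(d)//B3LYP-D3(BJ)/def2-SVP moves the barrier, counted from the reactant at its lowest located minimum, by 0.6 kcal/mol: the two values count as about the same; both barriers are in electronic energy in the gas phase. And for its other basis set, set against B3LYP-D3(BJ)/def2-SVP, M06-2X/6-311+G(d,p)//B3LYP-D3(BJ)/def2-SVP raises the barrier, counted from the reactant at its lowest located minimum, by 2.1 kcal/mol; both barriers are in electronic energy in the gas phase.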